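`CCOc1cc[c:6](-[c:3]2[n:2][o:5][c:8](=O)[o:9]2)cc1`

Notes on the five-membered ring carrying the ethoxyphenyl group. C3 is the ring carbon that bears the benzene ring, bonded through C6, and the ethoxy group sits para to C6. C3 also has two ring neighbours, N2 and O9. N2 is bonded to O5, and O5 and O9 both lead to C8, which carries the exocyclic carbonyl oxygen.

The reaction as drawn: `CCOc1cc[c:6](-[c:3]2[n:2][o:5][c:8](=O)[o:9]2)cc1>>CCOc1cc[c:6]([N:2]=[C:3]=[O:9])cc1.O=[C:8]=[O:5]`.

The step drawn here, read from left to right, is a loss of carbon dioxide from a dioxazolone to an isocyanate (the Lossen type).

Reading the two sides against each other, C6-N2 forms, while C6-C3, N2-O5 and C8-O9 break. That makes one new bond and three broken ones. C3-O9 rises to a double bond in the isocyanate, and O5-C8 rises to a double bond in the carbon dioxide.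

The forecaster reasoned that the ring would have to twist for the aryl carbon to reach the nitrogen. The nitrogen-oxygen bond would stretch during that motion, and the ring carbon-oxygen bond should lengthen in concert. The forecaster argued that the donating ethoxy group should help the aryl carbon bridge toward the electron-poor nitrogen and so lower the barrier somewhat. For the driving force, the forecaster expected a weak nitrogen-oxygen single bond to be traded for two strong new pi bonds. The forecaster judged both products to be heavily stabilized molecules. The step should therefore run strongly downhill.

One convention before any energy: energies are given in electronic energy at ωB97M-V/def2-TZVP//B3LYP-D3(BJ)/def2-SVP in the gas phase, unless something else is named, and a barrier is counted from the reactant at its lowest located minimum.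

The calculation finds a barrier in electronic energy above the reactant at its lowest located minimum at ωB97M-V/def2-TZVP//B3LYP-D3(BJ)/def2-SVP in the gas phase that comes to 44.7 kcal/mol.

On the climb itself, the blind forecast of 34.0 kcal/mol for the barrier in electronic energy above the reactant at its lowest located minimum at ωB97M-V/def2-TZVP//B3LYP-D3(BJ)/def2-SVP in the gas phase came out 10.7 kcal/mol too low.

Now the same saddle point in the other kinds of energy. Zero-point energy comes in with a barrier in electronic energy with zero-point energy above the reactant at its lowest located minimum at ωB97M-V/def2-TZVP//B3LYP-D3(BJ)/def2-SVP in the gas phase that comes to 41.6 kcal/mol. Enthalpy gives a barrier in enthalpy above the reactant at its lowest located minimum at ωB97M-V/def2-TZVP//B3LYP-D3(BJ)/def2-SVP in the gas phase that comes to 42.3 kcal/mol. The harmonic treatment then yields a barrier in free energy (harmonic, 1 atm) above the reactant at its lowest located minimum at ωB97M-V/def2-TZVP//B3LYP-D3(BJ)/def2-SVP in the gas phase that comes to 40.2 kcal/mol. Handling the low modes after Grimme brings a barrier in free energy (low modes after Grimme, 1 atm) above the reactant at its lowest located minimum at ωB97M-V/def2-TZVP//B3LYP-D3(BJ)/def2-SVP in the gas phase that comes to 40.7 kcal/mol.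

The standard state of a free energy for dissolved molecules is the fixed reference concentration at which each species is counted, in place of a fixed reference pressure.

On that footing the harmonic treatment has a barrier in free energy (harmonic, 1 M) above the reactant at its lowest located minimum at ωB97M-V/def2-TZVP//B3LYP-D3(BJ)/def2-SVP in the gas phase that comes to 40.2 kcal/mol. The Grimme treatment has a barrier in free energy (low modes after Grimme, 1 M) above the reactant at its lowest located minimum at ωB97M-V/def2-TZVP//B3LYP-D3(BJ)/def2-SVP in the gas phase that comes to 40.7 kcal/mol.

Now where the step leads.

The path closes with a reaction energy in electronic energy between the minima at the two ends of the path at ωB97M-V/def2-TZVP//B3LYP-D3(BJ)/def2-SVP in the gas phase that comes to -38.6 kcal/mol.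

The geometry method has a reaction energy in electronic energy between the minima at the two ends of the path at B3LYP-D3(BJ)/def2-SVP in the gas phase that comes to -43.6 kcal/mol.

The products reach a reaction energy in electronic energy between the separate, relaxed molecules of the two sides at ωB97M-V/def2-TZVP//B3LYP-D3(BJ)/def2-SVP in the gas phase that comes to -36.9 kcal/mol.

The blind forecast of -57.0 kcal/mol for the reaction energy in electronic energy between the separate, relaxed molecules of the two sides at ωB97M-V/def2-TZVP//B3LYP-D3(BJ)/def2-SVP in the gas phase came out 20.1 kcal/mol too low.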